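In `Cl[c:8]1[cH:6][cH:1][cH:4]o1` a chlorine sits on ring carbon C8, which is joined to the ring oxygen; the other carbon next to that oxygen, C4, bears only hydrogen, and C6 and C1 lie between them. In `CO/[CH:9]=[CH:3]/C=O` the double bond C3-C9 carries a methoxy group on C9 and an aldehyde group on C3. The labelled reaction is `Cl[c:8]1o[cH:4][cH:1][cH:6]1.CO/[CH:9]=[CH:3]/C=O>>CO[C@H:9]1[C@@H:4]2O[C@@:8](Cl)([CH:6]=[CH:1]2)[C@@H:3]1C=O`. Two new bonds close a ring: C8-C3 forms and C4-C9 forms. Within the furan, C8-C6 drops to a single bond, C1-C4 drops to a single bond, and C6-C1 rises to a double bond; C3-C9 drops to a single bond. At the transition state the reacting atoms form a ring of six atoms, in the exo arrangement. How high is the barrier of this one saddle point, and how does the figure depend on the kind of energy and on the starting point of the count? A convention comes before any value: energies are given in electronic energy at ωB97M-V/def2-TZVP//B3LYP-D3(BJ)/def2-SVP in the gas phase, unless something else is named, and a barrier is counted from the separated molecules. For the step the calculation finds a barrier in electronic energy above the separated molecules at ωB97M-V/def2-TZVP//B3LYP-D3(BJ)/def2-SVP in the gas phase that comes to 28.4 kcal/mol. The kinds of energy are then taken in turn. For the vibrational ground level, going from electronic energy to electronic energy with zero-point energy at B3LYP-D3(BJ)/def2-SVP in the gas phase moves the barrier, counted from the separated molecules, by 0.9 kcal/mol, which counts as about the same. For the thermal terms, going from electronic energy to enthalpy at B3LYP-D3(BJ)/def2-SVP in the gas phase moves the barrier, counted from the separated molecules, by 0.2 kcal/mol, which counts as about the same. The next kind is the free energy, where going from electronic energy to free energy (harmonic, 1 atm) at B3LYP-D3(BJ)/def2-SVP in the gas phase raises the barrier, counted from the separated molecules, by 14.4 kcal/mol. With this kind of energy the computed value is a barrier in free energy (harmonic, 1 atm) above the separated molecules at ωB97M-V/def2-TZVP//B3LYP-D3(BJ)/def2-SVP in the gas phase that comes to 42.8 kcal/mol. What does the treatment of soft vibrations change? In the scheme after Grimme the entropy of every vibration is interpolated between that of a harmonic oscillator and that of a free rotor, the softest vibrations lying closest to the rotor, while zero-point energy and enthalpy remain harmonic. With this treatment, going from electronic energy to free energy (low modes after Grimme, 1 atm) at B3LYP-D3(BJ)/def2-SVP in the gas phase raises the barrier, counted from the separated molecules, by 14.8 kcal/mol. The standard state is the remaining choice among the kinds of energy, and here the optimised structures yield a barrier in free energy (harmonic, 1 M) above the separated molecules at ωB97M-V/def2-TZVP//B3LYP-D3(BJ)/def2-SVP in the gas phase that comes to 40.9 kcal/mol. With both changes in place the result is a barrier in free energy (low modes after Grimme, 1 M) above the separated molecules at ωB97M-V/def2-TZVP//B3LYP-D3(BJ)/def2-SVP in the gas phase that comes to 41.3 kcal/mol. From where is the count started? With the second starting point, the same saddle point has a barrier in electronic energy above the complex of the two partners at ωB97M-V/def2-TZVP//B3LYP-D3(BJ)/def2-SVP in the gas phase that comes to 33.2 kcal/mol. In free energy the corresponding figure is a barrier in free energy (harmonic, 1 M) above the complex of the two partners at ωB97M-V/def2-TZVP//B3LYP-D3(BJ)/def2-SVP in the gas phase that comes to 36.2 kcal/mol. How far apart do the two zeros lie at the level of the geometries? There, counted from the complex of the two partners the barrier in electronic energy at B3LYP-D3(BJ)/def2-SVP in the gas phase is 7.8 kcal/mol higher than counted from the separated molecules. Keep basis-set superposition in mind: with a double-zeta basis, partners that sit close use each other's basis functions, so the complex and the saddle point both come out a few kcal/mol too low relative to the separated molecules.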